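Let us begin with what the board shows. The diazo compound is `COc1ccc([CH:2]=[N+:8]=[N-:7])cc1`: C2 carries a para-methoxyphenyl ring and a hydrogen, N8 is the central nitrogen, and N7 is the terminal one. Its partner is a terminal alkyne. In the cyanomethyl member this is `N#CC[C:5]#[CH:6]`, where C6 carries a hydrogen and C5 carries the cyanomethyl group. In the oxazol-2-yl member it is `c1coc([C:5]#[CH:6])n1`, where C5 carries the oxazole ring through that ring's two-position. The one change sits directly on C5, an atom that gains a bond. The diazo partner stays untouched. We write the whole step for the cyanomethyl member as `COc1ccc([CH:2]=[N+:8]=[N-:7])cc1.N#CC[C:5]#[CH:6]>>COc1ccc([C@@H:2]2[N:8]=[N:7][CH:6]=[C:5]2CC#N)cc1`. C2-C5 forms, N7-C6 forms, and a ring of five atoms closes. In the product as drawn, C2-N8 drops to a single bond and C5-C6 drops from a triple to a double bond.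

What would one expect from these structures? The forecaster reasoned that the para-methoxyphenyl group would make the diazo compound nucleophilic at C2. It reasoned that the methylene spacer would keep the cyano group out of conjugation with the triple bond, and that the alkyne would stay essentially unactivated. The forecaster expected the oxazole ring to conjugate with the triple bond and to lower its acceptor orbital, and it thought the ring should take up the charge or radical character building on C5. The forecaster concluded that the oxazol-2-yl member should have the lower barrier, and it guessed a size for the gap.

Energies are given in electronic energy at ωB97M-V/def2-TZVP//B3LYP-D3(BJ)/def2-SVP in the gas phase and a barrier is counted from the separated molecules, unless something else is named. On the ordering of the two members, the blind forecast that the oxazol-2-yl member would have the lower barrier holds: the barrier in electronic energy above the separated molecules at ωB97M-V/def2-TZVP//B3LYP-D3(BJ)/def2-SVP in the gas phase for the cyanomethyl member, 11.6 kcal/mol, is higher than that for the oxazol-2-yl member, 10.0 kcal/mol. The blind forecast of 2.5 kcal/mol for the gap by which the oxazol-2-yl member would lie below the other, both barriers taken in electronic energy above the separated molecules at ωB97M-V/def2-TZVP//B3LYP-D3(BJ)/def2-SVP in the gas phase, came out 0.9 kcal/mol too large, which counts as a hit. Going from the cyanomethyl group to the oxazole ring on C5, the barrier in electronic energy above the separated molecules at ωB97M-V/def2-TZVP//B3LYP-D3(BJ)/def2-SVP in the gas phase of the oxazol-2-yl member lies 1.6 kcal/mol below that of the cyanomethyl member.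

Now we look at each transition state. The group stands on C5, and the bond to ask about is C2-C5, then N7-C6. The bond orders are of Wiberg's kind, in the IAO basis, at B3LYP-D3(BJ)/def2-SVP. Setting the two saddle points side by side, we find that the two members are about the same in the C2-C5 distance, the N7-C6 distance, the share of its change in bond order that C2-C5 has made and the share of its change in bond order that N7-C6 has made, all at the transition state. As for the place of the saddle point along the path, the transition state is early in both members.

The step ends in the ring `COc1ccc([C@@H]2N=NC=C2CC#N)cc1` for the cyanomethyl member and in `COc1ccc([C@@H]2N=NC=C2c2ncco2)cc1` for the oxazol-2-yl member. Comparing these two ends of the step, the reaction energy in electronic energy between the separate, relaxed molecules of the two sides at ωB97M-V/def2-TZVP//B3LYP-D3(BJ)/def2-SVP in the gas phase for the oxazol-2-yl member, -58.6 kcal/mol, is lower than that for the cyanomethyl member, -56.7 kcal/mol. Back at the barriers, the barrier in electronic energy above the separated molecules at B3LYP-D3(BJ)/def2-SVP in the gas phase for the cyanomethyl member, 8.1 kcal/mol, is higher than that for the oxazol-2-yl member, 6.6 kcal/mol.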